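Which groups sit at the reacting atoms? You can read them off the drawing: `[CH:9]#[N+:3][CH2-:1].CC[N:2]=[C:7](C)C>>CC[N:2]1[CH2:1][N:3]=[CH:9][C:7]1(C)C`. As drawn, from left to right, this step is a 1,3-dipolar cycloaddition of a nitrile ylide to an imine. In the ylide, C9 carries one hydrogen and a triple bond to N3, and N3 holds the positive formal charge. C1, bonded to N3, is a methylene end with the negative formal charge. In the imine, N2 carries an ethyl group, C7 carries two methyl groups, and a double bond joins these two atoms. What has to change? C9-C7 forms, C1-N2 forms, and C7-N2 drops to a single bond. The product is a five-membered ring with no formal charges: C7 now bears C9 as well as its two methyl groups, N2 bears C1 as well as its ethyl group, and C9 now has a double bond to N3.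

One level throughout, B3LYP-D3(BJ)/def2-SVP, gas phase, geometries and harmonic frequencies included; in this class two molecules meet at the saddle point; each barrier is taken from the separated molecules. No vibration is ever at rest; what all of them keep at absolute zero is the zero-point energy, and its change enters the barrier. A correction of +2.2 kcal/mol leads from this step's barrier of 6.7 kcal/mol in electronic energy to 8.9 kcal/mol with zero-point energy. Four in five of 30 counted steps of the class show a correction from +1.3 kcal/mol to +2.0 kcal/mol, median +1.7 kcal/mol; this step's correction lies over that range. On a further step of the class add 1.7 kcal/mol to the electronic barrier and keep a margin of 0.4 kcal/mol: that held in at least four of five counted steps. Applied here the rule yields 8.4 kcal/mol, the calculation 8.9 kcal/mol; that leaves 0.5 kcal/mol, which is outside the margin.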